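At the reactant end of the path stands one molecule, and the step as drawn takes it to a ring: `C[N+:3](=[CH2:2])[C-:6](C#N)[C:4](C1CCCC1)=[O:7]>>C[N:3]1[CH2:2][O:7][C:4](C2CCCC2)=[C:6]1C#N`.

As drawn, from left to right, this step is a ring closure of an acyl azomethine ylide to a 4-oxazoline.

The left-hand structure repays a reading atom by atom. N3 carries a methyl group, a double bond to the methylene carbon C2 and a single bond to C6, and it bears a formal positive charge. C6 bears the formal negative charge, and it holds a cyano group and the acyl carbon C4. C4 carries a cyclopentyl group and a double bond to O7. Along the chain, N3, C6 and C4 stand between C2 and O7, and no bond joins these two end atoms.

On the right-hand side C2-O7 has formed, and N3, C2, O7, C4 and C6 make up a new five-membered ring. The drawing also changes three other bonds: N3-C2 drops to a single bond, C4-O7 drops to a single bond, and C6-C4 rises to a double bond. The methyl group stays on N3, the cyano group on C6 and the cyclopentyl group on C4, and the right-hand structure carries no formal charges.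

What follows is electronic energy at B3LYP-D3(BJ)/def2-SVP in the gas phase wherever nothing else is named, with each barrier counted from the minimum at the reactant end of the path. Charges are IAO charges and bond orders are Wiberg bond orders in the IAO basis.

The atoms to watch are C2 and O7, the pair that the ring closure joins. In the calculation, at 2% of the stretch of the path in which the bonds change the electronic energy at B3LYP-D3(BJ)/def2-SVP in the gas phase is 6.5 kcal/mol above the minimum at the reactant end of the path, with C2-O7 at 2.44 Å (bond order 0.14).

Where does the transition state lie on this stretch? The transition state comes at 49% of the stretch of the path in which the bonds change. What separates C2 and O7 at that saddle point, and what bond order do they share? At 49% of the stretch of the path in which the bonds change the electronic energy at B3LYP-D3(BJ)/def2-SVP in the gas phase is 9.1 kcal/mol above the minimum at the reactant end of the path, with C2-O7 at 2.03 Å (bond order 0.37).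

How high is the transition state? The climb to it amounts to a barrier of 9.1 kcal/mol in electronic energy above the minimum at the reactant end of the path at B3LYP-D3(BJ)/def2-SVP in the gas phase. Beside it stands a barrier of 7.1 kcal/mol in electronic energy above the minimum at the reactant end of the path at ωB97M-V/def2-TZVP//B3LYP-D3(BJ)/def2-SVP in the gas phase.

How far has the bond change come at the saddle point? Judged by how far the bond change has come at the transition state, 34% (under 40% early, over 60% late), the transition state is early; the per cent of the stretch says where it lies on the way, which is another measure. The path runs in one stage.

At what point along the stretch does C2-O7 reach the middle of its change? C2-O7 is half changed at 62% of the stretch of the path in which the bonds change.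

The bond to read next is C2-O7 again. For this pair of atoms, the calculation reports that at 77% of the stretch of the path in which the bonds change the electronic energy at B3LYP-D3(BJ)/def2-SVP in the gas phase is 5.4 kcal/mol above the minimum at the reactant end of the path, with C2-O7 at 1.74 Å (bond order 0.66).

The point at 77% of that stretch is not the path's end: its energy stands 8.3 kcal/mol above the minimum at the product end of the path. For the step as a whole, the calculation gives a reaction energy of -2.9 kcal/mol in electronic energy between the minima at the two ends of the path at B3LYP-D3(BJ)/def2-SVP in the gas phase.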